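Seeing `FC(F)(F)[C:4]#[N+:2][O-:9].C1CC1[C:6]#[CH:5]>>FC(F)(F)[c:4]1[n:2][o:9][cH:5][c:6]1C1CC1`, the forecaster reasoned that the pairing drawn here would be the less natural of the two.

As drawn, from left to right, this step is a 1,3-dipolar cycloaddition of a nitrile oxide to an alkyne. Partner A is `[O-:9][N+:2]#[C:4]C(F)(F)F`, which bears N2, C4 and O9, and partner B is `[CH:5]#[C:6]C1CC1`, which bears C5 and C6. Reading the drawing slowly, for my own later use: in partner A, C4 carries the trifluoromethyl group and is triple-bonded to N2, N2 carries the formal plus charge, and O9 carries the formal minus charge. Partner B has a triple bond between C6 and C5, with the cyclopropyl ring on C6 and a hydrogen on C5. Two bonds form, C4-C6 and O9-C5. They close a five-membered ring of C4, N2, O9, C5 and C6, and the trifluoromethyl group and the cyclopropyl ring end up on neighbouring ring atoms.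

Back to that opening thought. The forecaster argued that C5 would carry the larger coefficient of the alkyne's filled orbital and would be the more open end. The forecaster reasoned that the electrophilic carbon C4 would therefore rather bond to C5. Tying C4 to the substituted C6 should cost some energy at the transition state. Against that, the forecaster argued that the trifluoromethyl group would make the dipole strongly electron-poor and lower the barrier. The forecaster thought that the cyclopropyl group would donate a little into the alkyne and help the carbon-carbon contact. From these pulls the forecaster inferred one figure for the free-energy barrier above the weakly bound complex.

The lengths came next in its thinking. The forecaster expected C4-C6 to be more developed than O9-C5 at the transition state. It reasoned that the contact at the substituted C6 would be less advanced than otherwise and would bring the two distances closer together. The forecaster concluded that both forming bonds would still be long at the transition state and the alkyne hardly bent. It inferred that the saddle point would stand early on the path.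

Now the calculation. Along the path the bonds change in one stage. The optimised saddle point has a C4-C6 distance of 2.23 Å at the transition state. The forecast of 2.25 Å for C4-C6 was 0.02 Å too long, which counts as a hit. At the oxygen end, the same structure has an O9-C5 distance of 2.37 Å. The forecast of 2.32 Å for O9-C5 was 0.05 Å too short, which counts as a hit. For scale, the closed ring has a C4-C6 distance of 1.43 Å at the product end of the path and an O9-C5 distance of 1.35 Å.

Then the energies, and a convention to fix for them: unless something else is named, an energy here is a free energy (low modes after Grimme, 1 atm) at ωB97M-V/def2-TZVP on geometries from B3LYP-D3(BJ)/def2-SVP in the gas phase and a barrier is counted from the complex of the two partners. The other end of the step, the closed ring, comes with a reaction energy of -79.1 kcal/mol in free energy (low modes after Grimme, 1 atm) between the minima at the two ends of the path at ωB97M-V/def2-TZVP//B3LYP-D3(BJ)/def2-SVP in the gas phase. For the climb itself, the calculation gives a barrier that comes to 19.3 kcal/mol in free energy (low modes after Grimme, 1 atm) above the complex of the two partners at ωB97M-V/def2-TZVP//B3LYP-D3(BJ)/def2-SVP in the gas phase. The blind forecast of 21.0 kcal/mol for the barrier in free energy (low modes after Grimme, 1 atm) above the complex of the two partners at ωB97M-V/def2-TZVP//B3LYP-D3(BJ)/def2-SVP in the gas phase was 1.7 kcal/mol too high, which counts as a hit.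

Next, the frontier orbitals. Partner B brings the HOMO of partner B at -6.8 eV at B3LYP-D3(BJ)/def2-SVP and the LUMO of partner B at 0.9 eV at B3LYP-D3(BJ)/def2-SVP. Partner A brings the HOMO of partner A at -8.3 eV at B3LYP-D3(BJ)/def2-SVP and the LUMO of partner A at -1.0 eV at B3LYP-D3(BJ)/def2-SVP. The gap from the HOMO of partner B to the LUMO of partner A at B3LYP-D3(BJ)/def2-SVP, 5.9 eV, is smaller than the gap from the HOMO of partner A to the LUMO of partner B at B3LYP-D3(BJ)/def2-SVP, 9.2 eV.

What do the atoms carry on the way to the saddle point? One definition to keep straight for this part: by bond order is meant the Wiberg bond order in the IAO basis, by charge the IAO charge, at B3LYP-D3(BJ)/def2-SVP. C4 moves from a charge of -0.08 e on C4 at the reactant end of the path to a charge of -0.05 e on C4 at the transition state. O9 goes from a charge of -0.30 e on O9 at the reactant end of the path to a charge of -0.27 e on O9 at the transition state. On the other molecule, C5 goes from a charge of -0.24 e on C5 at the reactant end of the path to a charge of -0.19 e on C5 at the transition state, and C6 has a charge of -0.04 e on C6 at the reactant end of the path and a charge of -0.04 e on C6 at the transition state. Counted per molecule, partner B has given up 0.06 e of charge at the transition state, and partner A has taken up 0.06 e of charge at the transition state.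

Last come the bonds themselves at the saddle point. The two new contacts show C4-C6 with a bond order of 0.27 at the transition state and O9-C5 with a bond order of 0.20. Inside partner A the structure has N2-O9 with a bond order of 1.47 and C4-N2 with a bond order of 2.09, and inside partner B it has C6-C5 with a bond order of 2.58. Measured against the whole path, C4-C6 has made 22% of its change in bond order, and O9-C5 has made 17% of its change in bond order. On average the two forming bonds stand at 20% of their change in bond order. That leaves the position of the saddle point on the path: the blind forecast that the transition state would be early holds: the saddle point is early.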